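What can be read off the drawing before any energy is asked for? In `CS/[CH:6]=[CH:1]/[CH:5]=[CH2:4]` a methylthio group sits on C6, at one end of the four-carbon chain C6, C1, C5, C4, and C4 is a bare methylene end. In `O=C1OC(=O)[CH:2]=[CH:8]1` the carbons C2 and C8 each carry a carbonyl group of the five-membered anhydride ring. The product `CS[C@H:6]1[CH:1]=[CH:5][CH2:4][C@@H:8]2C(=O)OC(=O)[C@H:2]12` shows what must happen. C4-C8 forms and C6-C2 forms. C5-C1 rises to a double bond. C4-C5, C1-C6 and C8-C2 each drop to a single bond. At the exo transition state the reacting atoms form a ring of six atoms.

How high would one place the climb from the structures alone? The forecaster reasoned that the lone pair on sulfur pushes electron density into the diene. It reasoned that the anhydride is electron-poor, so the barrier should be low for a thermal cycloaddition. The forecaster argued that two pi bonds become two sigma bonds, so the step should release much energy. It thought that the lost conjugation between sulfur and the diene would take something back.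

Which convention applies? From here on, energies are given in electronic energy at ωB97M-V/def2-TZVP//B3LYP-D3(BJ)/def2-SVP in the gas phase, unless something else is named, and a barrier is counted from the separated molecules. For the saddle point the calculation finds a 13.0 kcal/mol barrier in electronic energy above the separated molecules at ωB97M-V/def2-TZVP//B3LYP-D3(BJ)/def2-SVP in the gas phase. The blind forecast of 14.0 kcal/mol for the barrier in electronic energy above the separated molecules at ωB97M-V/def2-TZVP//B3LYP-D3(BJ)/def2-SVP in the gas phase lies 1.0 kcal/mol over the calculated value and counts as a hit. On the product side stands a reaction energy of -45.9 kcal/mol in electronic energy between the separate, relaxed molecules of the two sides at ωB97M-V/def2-TZVP//B3LYP-D3(BJ)/def2-SVP in the gas phase. As to that energy, the blind forecast of -38.0 kcal/mol for the reaction energy in electronic energy between the separate, relaxed molecules of the two sides at ωB97M-V/def2-TZVP//B3LYP-D3(BJ)/def2-SVP in the gas phase lies 7.9 kcal/mol over the calculated value.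

Is the bare electronic energy the only quantity to quote? With vibrations in their ground state the same saddle point shows a 14.8 kcal/mol barrier in electronic energy with zero-point energy above the separated molecules at ωB97M-V/def2-TZVP//B3LYP-D3(BJ)/def2-SVP in the gas phase. The thermal step leads to a 14.0 kcal/mol barrier in enthalpy above the separated molecules at ωB97M-V/def2-TZVP//B3LYP-D3(BJ)/def2-SVP in the gas phase. The free energy of activation is the difference in free energy between the transition state and the chosen starting point, and it is the quantity that enters a rate constant. Here it comes out as a 28.4 kcal/mol barrier in free energy (harmonic, 1 atm) above the separated molecules at ωB97M-V/def2-TZVP//B3LYP-D3(BJ)/def2-SVP in the gas phase. What does the treatment of the low modes do? It yields a 28.7 kcal/mol barrier in free energy (low modes after Grimme, 1 atm) above the separated molecules at ωB97M-V/def2-TZVP//B3LYP-D3(BJ)/def2-SVP in the gas phase. And the standard state? Changing it gives a 26.8 kcal/mol barrier in free energy (low modes after Grimme, 1 M) above the separated molecules at ωB97M-V/def2-TZVP//B3LYP-D3(BJ)/def2-SVP in the gas phase.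

From where is all this counted? The two partners can form a complex, a second starting point, and from it the optimised structures give a 17.6 kcal/mol barrier in electronic energy above the complex of the two partners at ωB97M-V/def2-TZVP//B3LYP-D3(BJ)/def2-SVP in the gas phase.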